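What do people actually mean when they quote "the barrier" for a step like this one?

Let us begin with the drawing itself and look at what sits on each reacting atom: `CC/[CH:1]=[N+:3](/C)[O-:8].CC/[CH:2]=[CH:4]/C=O>>CC[C@@H:1]1[N:3](C)[O:8][C@@H:4](C=O)[C@@H:2]1CC`. On the left, C1 carries an ethyl group and a hydrogen and is doubly bonded to N3. N3 carries a methyl group and the formal positive charge, and O8, attached to N3, carries the formal negative charge. In the partner molecule, C2 carries an ethyl group, C4 carries a formyl group, and a double bond joins the two. On the right, C1-C2 and O8-C4 are new bonds, so the drawn product contains a five-membered ring of C1, N3, O8, C4 and C2. C1-N3 drops to a single bond, and C2-C4 drops to a single bond.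

As drawn, from left to right, this step is a 1,3-dipolar cycloaddition of a nitrone to an alkene.

In the calculation, the transition state is endo, with the formyl group s-cis to the reacting C2-C4 double bond, and the reacting atoms form a ring of five atoms there.

The structures leave several questions open. How high does the saddle point lie above the two separated molecules? Does that height change when the method changes and the structures stay the same? What happens to it in a continuum solvent? And where does the path end in energy?

A quoted barrier needs a convention. Here is ours: unless something else is named, barriers are counted from the separated molecules and given in electronic energy, in the gas phase, at ωB97M-V/def2-TZVP//B3LYP-D3(BJ)/def2-SVP. On that footing, the calculation gives a barrier of 13.6 kcal/mol above the separated molecules, in electronic energy at ωB97M-V/def2-TZVP//B3LYP-D3(BJ)/def2-SVP in the gas phase.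

Now keep the geometries and change only the method. Level after level on the same structures (the saddle point and the minima on both sides, from B3LYP-D3(BJ)/def2-SVP), the barrier in electronic energy above the separated molecules in the gas phase reads 6.3 kcal/mol at B3LYP-D3(BJ)/def2-SVP, 12.2 kcal/mol at M06-2X/6-311+G(d,p), 8.4 kcal/mol at M06-2X/6-31G(d), 8.0 kcal/mol at ωB97X-D/def2-SVP and 13.6 kcal/mol at ωB97M-V/def2-TZVP.

Next, take the level that produced the geometries as the reference and compare the others with it, one pair at a time. The first pair is this: going from B3LYP-D3(BJ)/def2-SVP to M06-2X/6-311+G(d,p)//B3LYP-D3(BJ)/def2-SVP, in electronic energy in the gas phase, raises the barrier, counted from the separated molecules, by 5.9 kcal/mol. The second pair starts from the same reference: going from B3LYP-D3(BJ)/def2-SVP to M06-2X/6-31G(d)//B3LYP-D3(BJ)/def2-SVP, in electronic energy in the gas phase, raises the barrier, counted from the separated molecules, by 2.1 kcal/mol. In the third, going from B3LYP-D3(BJ)/def2-SVP to ωB97X-D/def2-SVP//B3LYP-D3(BJ)/def2-SVP, in electronic energy in the gas phase, raises the barrier, counted from the separated molecules, by 1.7 kcal/mol.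

The medium comes last, with two continuum models for each of two solvents. For the first solvent, at B3LYP-D3(BJ)/def2-SVP, in electronic energy, a conductor-like polarizable continuum model of acetonitrile in place of the gas phase raises the barrier, counted from the separated molecules, by 3.7 kcal/mol; likewise, at B3LYP-D3(BJ)/def2-SVP, in electronic energy, the SMD (solvation model based on density) continuum model of acetonitrile in place of the gas phase raises the barrier, counted from the separated molecules, by 3.6 kcal/mol. For the second solvent, at B3LYP-D3(BJ)/def2-SVP, in electronic energy, a conductor-like polarizable continuum model of toluene in place of the gas phase raises the barrier, counted from the separated molecules, by 2.0 kcal/mol; likewise, at B3LYP-D3(BJ)/def2-SVP, in electronic energy, the SMD (solvation model based on density) continuum model of toluene in place of the gas phase raises the barrier, counted from the separated molecules, by 2.8 kcal/mol.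

That leaves the end of the path.

This step has a reaction energy of -14.1 kcal/mol between the minima at the two ends of the path, in electronic energy at B3LYP-D3(BJ)/def2-SVP in the gas phase.

The same step has a reaction energy of -21.3 kcal/mol between the minima at the two ends of the path, in electronic energy at ωB97M-V/def2-TZVP//B3LYP-D3(BJ)/def2-SVP in the gas phase.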